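`Clc1ccccc1[C:8]#[N+:9][O-:6].FC(F)(F)[C:7]#[CH:3]`

Two bonds have to be made, C8-C7 and O6-C3, in the step `Clc1ccccc1[C:8]#[N+:9][O-:6].FC(F)(F)[C:7]#[CH:3]>>FC(F)(F)[c:7]1[c:8](-c2ccccc2Cl)[n:9][o:6][cH:3]1`. No bond has to be broken outright: N9-O6, C8-N9 and C7-C3 remain as ring bonds in the drawn product.

What do the two molecules bring to these new bonds? On one side stands C8, which carries the chlorophenyl ring and a triple bond to N9. N9 bears a positive formal charge and is joined to O6, which bears a negative one. On the other side stands the triple bond C7-C3, with the trifluoromethyl group on C7 and a hydrogen on C3. C8 meets C7 and O6 meets C3, so the chain C8, N9, O6 closes with C3 and C7 into a five-membered ring. The step drawn here, read from left to right, is a 1,3-dipolar cycloaddition of a nitrile oxide to an alkyne.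

Where does the saddle point of this step come from? The saddle point and the minima on both sides were optimised at B3LYP-D3(BJ)/def2-SVP, and at the saddle point the reacting atoms form a ring of five atoms. M06-2X/6-31G(d) and ωB97M-V/def2-TZVP enter as single points on those structures. For the energies that come now, unless the sentence names something else, read every energy as electronic energy at B3LYP-D3(BJ)/def2-SVP in the gas phase and every barrier as measured from the separated molecules.

What does a change of level do to the barrier of this one saddle point? In the calculation, going from B3LYP-D3(BJ)/def2-SVP to M06-2X/6-31G(d)//B3LYP-D3(BJ)/def2-SVP, in electronic energy in the gas phase, raises the barrier, counted from the separated molecules, by 3.4 kcal/mol. For the second single-point level, the calculation says that going from B3LYP-D3(BJ)/def2-SVP to ωB97M-V/def2-TZVP//B3LYP-D3(BJ)/def2-SVP, in electronic energy in the gas phase, raises the barrier, counted from the separated molecules, by 3.8 kcal/mol.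

How high does the barrier stand at each level? As computed, on the geometries optimised at B3LYP-D3(BJ)/def2-SVP, the saddle point's and those of the minima on both sides, the barrier in electronic energy above the separated molecules in the gas phase comes to 6.7 kcal/mol at B3LYP-D3(BJ)/def2-SVP, 10.1 kcal/mol at M06-2X/6-31G(d) and 10.5 kcal/mol at ωB97M-V/def2-TZVP.

And what of the whole step, from the two separate molecules to the ring of `FC(F)(F)c1conc1-c1ccccc1Cl`? The step shows a -83.2 kcal/mol reaction energy in electronic energy between the separate, relaxed molecules of the two sides at B3LYP-D3(BJ)/def2-SVP in the gas phase. Computed once again, it comes to a -90.8 kcal/mol reaction energy in electronic energy between the separate, relaxed molecules of the two sides at M06-2X/6-31G(d)//B3LYP-D3(BJ)/def2-SVP in the gas phase. Its third value is a -87.2 kcal/mol reaction energy in electronic energy between the separate, relaxed molecules of the two sides at ωB97M-V/def2-TZVP//B3LYP-D3(BJ)/def2-SVP in the gas phase.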